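`C=C[C:7]#[N+:6][O-:8].CO/[CH:5]=[CH:3]/[N+](=O)[O-]`

Student: How high is the barrier when these two molecules close to the ring, and what does the transition state look like?

Tutor: Let me begin with somebody who saw only the drawings. The forecaster thought at once of a cycloaddition in which a three-atom unit adds across a carbon-carbon double bond. The forecaster reasoned that the methoxy group pushes electron density toward C3, and it reasoned that the nitro group leaves C5 as the electrophilic end of the alkene. To the forecaster, C7 was the electrophilic end of the three-atom unit and O8 its nucleophilic end. Each new contact should then pair an end that seeks electrons with an end that offers them, and the barrier was expected to come down for that reason. The forecaster argued that the bond to carbon would be the shorter of the two at the saddle point, and it thought that oxygen was the weaker bond former. Both new bonds were expected to be long still, so that the transition state should sit early.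

Now to the molecules themselves. To fix the names, partner A is `C=C[C:7]#[N+:6][O-:8]`, which bears N6, C7 and O8, and partner B is `CO/[CH:5]=[CH:3]/[N+](=O)[O-]`, which bears C3 and C5. The whole change is written `C=C[C:7]#[N+:6][O-:8].CO/[CH:5]=[CH:3]/[N+](=O)[O-]>>C=C[C:7]1=[N:6][O:8][C@@H:5](OC)[C@@H:3]1[N+](=O)[O-]`. Reading the drawings, C7-C3 forms and O8-C5 forms, so a ring closes, and the product `C=C[C:7]1=[N:6][O:8][C@@H:5](OC)[C@@H:3]1[N+](=O)[O-]` holds a ring of five atoms with the methoxy group on C5 and the nitro group on C3. The triple bond drawn for C7-N6 drops to a double bond, and C3-C5 drops to a single bond. The vinyl group on C7 stays as it is drawn.

What does the calculation make of the route? In it, the path has a single stage. At the saddle point the reacting atoms form a ring of five atoms. Take the carbon-carbon contact to begin with. The optimised structure has C7-C3 at 2.19 Å at the transition state, against C7-C3 at 1.51 Å at the product end of the path. On this distance, the blind forecast of 2.15 Å for C7-C3 at the transition state is 0.04 Å shorter than the calculated value and counts as a hit. The contact to oxygen is the other one to ask about. Here the geometry shows O8-C5 at 2.29 Å, and the finished ring has O8-C5 at 1.44 Å at the product end of the path. The blind forecast of 2.55 Å for O8-C5 at the transition state is 0.26 Å longer than the calculated value.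

Distances tell only part of how far the bonds have come, and bond orders tell the rest. A word on what they mean: the bond orders are of Wiberg's kind, in the IAO basis and the charges are IAO charges, at B3LYP-D3(BJ)/def2-SVP. For the two new bonds, the bond order of C7-C3 at the transition state, 0.30, is larger than that of O8-C5, 0.22. The bonds that give way keep a C7-N6 bond order of 2.07 at the transition state and a C3-C5 bond order of 1.43. Measured against the whole change, the two forming bonds have made 27% of their change in bond order on average. The calculation also assigns a synchronicity of 0.87 at the transition state. Where on the path the saddle point lies is the next question, and the blind forecast that the transition state would be early holds: the saddle point is early.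

What remains is the energy. One convention comes before it: what follows is electronic energy with zero-point energy at ωB97M-V/def2-TZVP on geometries from B3LYP-D3(BJ)/def2-SVP in the gas phase wherever nothing else is named, with each barrier counted from the separated molecules. The ring closure ends with a reaction energy of -45.6 kcal/mol in electronic energy with zero-point energy between the separate, relaxed molecules of the two sides at ωB97M-V/def2-TZVP//B3LYP-D3(BJ)/def2-SVP in the gas phase. It helps to see what the climb is made of on the geometry's own level, where the 20.6 kcal/mol of electronic energy to distort partner A, the 7.4 kcal/mol of electronic energy to distort partner B and the electronic interaction energy of -21.0 kcal/mol between them add up to the barrier of 7.0 kcal/mol in electronic energy above the separated molecules at B3LYP-D3(BJ)/def2-SVP in the gas phase. At the level that your question is best answered with, the climb comes out as a barrier of 12.1 kcal/mol in electronic energy with zero-point energy above the separated molecules at ωB97M-V/def2-TZVP//B3LYP-D3(BJ)/def2-SVP in the gas phase. Concerning that height, the blind forecast of 10.5 kcal/mol for the barrier in electronic energy with zero-point energy above the separated molecules at ωB97M-V/def2-TZVP//B3LYP-D3(BJ)/def2-SVP in the gas phase lies 1.6 kcal/mol under the calculated value and counts as a hit.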